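Bonds to make and break, by label, in this step: `FC(F)[C:2]1=[C:6](C(F)(F)F)[O:3][C:4](=[O:5])[C:8]1=[O:10]>>[O+:5]#[C-:4].FC(F)[C:2]([C:6](C(F)(F)F)=[O:3])=[C:8]=[O:10]`. The step drawn here, read from left to right, is a loss of carbon monoxide from a furan-2,3-dione to an alpha-oxoketene. Two bonds break, O3-C4 and C4-C8, and no bond forms between atoms that were apart; every other change is one of bond order between atoms already joined.

Reactant as drawn: a five-membered ring of C2, C6, O3, C4 and C8, with O3 as the one ring oxygen. C2 and C6 share the ring double bond. C2 bears the difluoromethyl group and is bonded to C8. C6 bears the trifluoromethyl group and is bonded to O3. C4 is bonded to O3 and C8 and carries O5 as a carbonyl oxygen. C8 is bonded to C4 and C2 and carries O10 as a ketone oxygen. So C4 and C8 are two neighbouring carbonyl carbons, and C4-C8 is the bond between them.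

Breaking O3-C4 and C4-C8 opens the ring and leaves C4 bonded to O5 alone. C4-O5 rises to a triple bond, and that pair is the carbon monoxide. O3 is now bonded to C6 alone: O3-C6 rises to a double bond, which makes C6 a ketone carbon bearing the trifluoromethyl group. C2-C6 drops to a single bond. C8-C2 rises to a double bond. C8-O10 is drawn double on both sides of the arrow, and C8 ends as the ketene carbon, with double bonds to C2 and O10.

On geometries from B3LYP-D3(BJ)/def2-SVP throughout: electronic energies in the gas phase, with barriers from the reactant at its lowest located minimum. 24.3 kcal/mol at M06-2X/def2-TZVP, 24.0 kcal/mol at ωB97M-V/def2-TZVP: this step's barrier moves by -0.3 kcal/mol between the two. Among the 219 steps of its class computed alike the median move is -1.0 kcal/mol; between -1.5 kcal/mol and -0.4 kcal/mol lie eight of ten: this step lies over the upper end of that span. For a next step of this class computed alike: add the class's median to the barrier at M06-2X/def2-TZVP and allow for 0.6 kcal/mol: so near the sum came to the barrier at ωB97M-V/def2-TZVP in eight of ten or more of these steps. This step's own sum, 23.3 kcal/mol, misses its barrier at ωB97M-V/def2-TZVP by 0.7 kcal/mol: more than the allowance.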